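Read from the drawing, `CCC[C:3]([O:4][CH2:9][C:7]#[CH:1])=[CH2:2]>>CCC[C:3](=[O:4])[CH2:2][CH:1]=[C:7]=[CH2:9]` carries a propyl group on C3, a terminal methylene at C2 and an oxygen, O4, that links C3 to the methylene carbon C9. C9 is attached to the alkyne carbon C7, whose partner C1 bears one hydrogen.

The step drawn here, read from left to right, is a propargyl Claisen-type [3,3]-sigmatropic rearrangement to an allene.

As drawn, C2-C1 forms and O4-C9 breaks. C3-O4 rises to a double bond and C2-C3 drops to a single bond. C9-C7 rises to a double bond and C7-C1 drops to a double bond. At the transition state the reacting atoms form a ring of six atoms.

The forecaster reasoned that the propyl group on C3 would neither help nor hinder much. The forecaster judged that no heteroatom or aryl group stood ready to stabilise a charge. The barrier should therefore sit close to that of the unactivated alkene analogue. The forecaster argued that bending the linear alkyne toward the allene geometry should cost something on top. For the overall energy, the forecaster reasoned that gaining a carbonyl and a carbon-carbon single bond should pay for losing a carbon-oxygen single bond and a carbon-carbon double bond. The forecaster expected the passage from alkyne to allene to trim that driving force.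

Unless something else is named, an energy here is an electronic energy at ωB97M-V/def2-TZVP on geometries from B3LYP-D3(BJ)/def2-SVP in the gas phase, and a barrier is counted from the reactant at its lowest located minimum.

For the saddle point of this step the calculation gives a barrier in electronic energy above the reactant at its lowest located minimum at ωB97M-V/def2-TZVP//B3LYP-D3(BJ)/def2-SVP in the gas phase that comes to 31.5 kcal/mol.

The blind forecast of 30.0 kcal/mol for the barrier in electronic energy above the reactant at its lowest located minimum at ωB97M-V/def2-TZVP//B3LYP-D3(BJ)/def2-SVP in the gas phase lies 1.5 kcal/mol under the calculated value and counts as a hit.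

Including zero-point energy yields a barrier in electronic energy with zero-point energy above the reactant at its lowest located minimum at ωB97M-V/def2-TZVP//B3LYP-D3(BJ)/def2-SVP in the gas phase that comes to 30.0 kcal/mol. Taking enthalpy next, the calculation arrives at a barrier in enthalpy above the reactant at its lowest located minimum at ωB97M-V/def2-TZVP//B3LYP-D3(BJ)/def2-SVP in the gas phase that comes to 29.6 kcal/mol. Free energy comes next, with a barrier in free energy (harmonic, 1 atm) above the reactant at its lowest located minimum at ωB97M-V/def2-TZVP//B3LYP-D3(BJ)/def2-SVP in the gas phase that comes to 30.6 kcal/mol.

The treatment of low modes after Grimme places each vibration's entropy between that of a harmonic oscillator and that of a free rotor, closer to the rotor the softer the vibration, while zero-point energy and enthalpy stay harmonic. Applied to this saddle point, it yields a barrier in free energy (low modes after Grimme, 1 atm) above the reactant at its lowest located minimum at ωB97M-V/def2-TZVP//B3LYP-D3(BJ)/def2-SVP in the gas phase that comes to 30.6 kcal/mol. Turning to the standard state, the harmonic treatment yields a barrier in free energy (harmonic, 1 M) above the reactant at its lowest located minimum at ωB97M-V/def2-TZVP//B3LYP-D3(BJ)/def2-SVP in the gas phase that comes to 30.6 kcal/mol. The Grimme treatment on that standard state yields a barrier in free energy (low modes after Grimme, 1 M) above the reactant at its lowest located minimum at ωB97M-V/def2-TZVP//B3LYP-D3(BJ)/def2-SVP in the gas phase that comes to 30.6 kcal/mol.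

The path ends at `C=C=CCC(=O)CCC`. The step has a reaction energy of -27.1 kcal/mol in electronic energy between the minima at the two ends of the path at ωB97M-V/def2-TZVP//B3LYP-D3(BJ)/def2-SVP in the gas phase. Its counterpart is a reaction energy of -29.1 kcal/mol in electronic energy between the minima at the two ends of the path at B3LYP-D3(BJ)/def2-SVP in the gas phase. Next stands a reaction energy of -25.0 kcal/mol in electronic energy between the separate, relaxed molecules of the two sides at ωB97M-V/def2-TZVP//B3LYP-D3(BJ)/def2-SVP in the gas phase.

On the energy of the whole step, the blind forecast of -15.0 kcal/mol for the reaction energy in electronic energy between the separate, relaxed molecules of the two sides at ωB97M-V/def2-TZVP//B3LYP-D3(BJ)/def2-SVP in the gas phase lies 10.0 kcal/mol over the calculated value.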